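Notes to self on one fragmentation, five members. Start from the drawing, using the phenyl member as the template: `N#C[C:8]1=[C:6](C#N)[C@H:3]2[CH2:9][CH2:2][C@@H:10]1[CH:4]=[C:1]2c1ccccc1>>N#C[c:8]1[c:6](C#N)[cH:3][c:1](-c2ccccc2)[cH:4][cH:10]1.[CH2:9]=[CH2:2]`. C1 carries the group that varies and a double bond to C4. C1 is also bonded to the bridgehead C3, and C4 is bonded to the other bridgehead, C10. C6 and C8 each carry a cyano group; C6 sits on C3, C8 sits on C10, and C6-C8 is the second double bond of the reactant. C9 and C2 are the methylene carbons of the bridge, C9 attached to C3 and C2 attached to C10.

Every member does the same thing. C3-C9 and C10-C2 break. C2-C9 rises to a double bond and leaves as `C=C`. C1, C3, C6, C8, C10 and C4 stay behind as a benzene ring with the two cyano groups and the varied group on it.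

So what differs, and where does it sit? Only the group on C1 changes. It stands on an atom directly bonded to C3, and C4 lies between C1 and C10. The reactants are `N#CC1=C(C#N)[C@@H]2C=C(c3cccnc3)[C@H]1CC2` for 3-pyridyl, `N#CC1=C(C#N)[C@H]2C=C(C3CCC3)[C@@H]1CC2` for cyclobutyl, `N#CC1=C(C#N)[C@@H]2C=C(c3c(F)c(F)c(F)c(F)c3F)[C@H]1CC2` for pentafluorophenyl, `N#CC1=C(C#N)[C@H]2C=C(c3ccccn3)[C@@H]1CC2` for 2-pyridyl and `N#CC1=C(C#N)[C@H]2C=C(c3ccccc3)[C@@H]1CC2` for phenyl.

Grouping them as drawn: four of the groups are unsaturated six-membered rings, and cyclobutyl stands apart as a saturated four-membered ring. Within the unsaturated four, phenyl is all carbon with hydrogen on each free position, while pentafluorophenyl has fluorine on all five free ring carbons. The two pyridyl groups each hold one ring nitrogen. In 2-pyridyl that nitrogen is directly bonded to the ring carbon attached to C1, and in 3-pyridyl one ring carbon stands between them.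

How high is the barrier for each group, and what else changes from one group to the next? Convention for everything below: barriers are counted from the reactant at its lowest located minimum; unless something else is named they are given in electronic energy, in the gas phase, at ωB97M-V/def2-TZVP//B3LYP-D3(BJ)/def2-SVP. Sorted by member, in rising order of the barrier in electronic energy above the reactant at its lowest located minimum at ωB97M-V/def2-TZVP//B3LYP-D3(BJ)/def2-SVP in the gas phase: the 2-pyridyl member, 36.3 kcal/mol, and the phenyl member, 36.6 kcal/mol, and the 3-pyridyl member, 36.7 kcal/mol, and the pentafluorophenyl member, 36.9 kcal/mol, and the cyclobutyl member, 37.1 kcal/mol, about the same. The series has a range of 0.8 kcal/mol between the lowest and the highest value of the barrier in electronic energy above the reactant at its lowest located minimum at ωB97M-V/def2-TZVP//B3LYP-D3(BJ)/def2-SVP in the gas phase in the series.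

Next quantity: what is the energy of the whole reaction, ring and departing fragment included? Beginning with the nitrogen ring that has a carbon between, the calculation assigns a reaction energy for the 3-pyridyl member of 7.1 kcal/mol in electronic energy between the separate, relaxed molecules of the two sides at ωB97M-V/def2-TZVP//B3LYP-D3(BJ)/def2-SVP in the gas phase. The saturated group has a reaction energy for the cyclobutyl member of 7.0 kcal/mol in electronic energy between the separate, relaxed molecules of the two sides at ωB97M-V/def2-TZVP//B3LYP-D3(BJ)/def2-SVP in the gas phase. With fluorine on the ring there is a reaction energy for the pentafluorophenyl member of 8.3 kcal/mol in electronic energy between the separate, relaxed molecules of the two sides at ωB97M-V/def2-TZVP//B3LYP-D3(BJ)/def2-SVP in the gas phase. The other nitrogen ring comes with a reaction energy for the 2-pyridyl member of 7.8 kcal/mol in electronic energy between the separate, relaxed molecules of the two sides at ωB97M-V/def2-TZVP//B3LYP-D3(BJ)/def2-SVP in the gas phase. The all-carbon ring has a reaction energy for the phenyl member of 6.6 kcal/mol in electronic energy between the separate, relaxed molecules of the two sides at ωB97M-V/def2-TZVP//B3LYP-D3(BJ)/def2-SVP in the gas phase.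

Now the transition state itself, where the question is how far the two breaking bonds have come. Definitions for this part: the charges are IAO charges and the bond orders are of Wiberg's kind, in the IAO basis, at B3LYP-D3(BJ)/def2-SVP. As for its position, the transition state is central in all five members. On the progress of the bonds, the two breaking bonds have made 52% of their change in bond order on average at the transition state of the 3-pyridyl member, and the two breaking bonds have made 52% of their change in bond order on average at the transition state of the cyclobutyl member. Likewise, the two breaking bonds have made 53% of their change in bond order on average at the transition state of the pentafluorophenyl member, and the two breaking bonds have made 53% of their change in bond order on average at the transition state of the 2-pyridyl member. For the last group, the two breaking bonds have made 52% of their change in bond order on average at the transition state of the phenyl member.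

Are the two stretched bonds equal in length? The optimised structure of the 3-pyridyl member has 2.10 Å for C3-C9 and 2.13 Å for C10-C2 at the transition state of the 3-pyridyl member. C3-C9 at the transition state of the cyclobutyl member, 2.11 Å, and C10-C2, 2.13 Å, are about the same. C3-C9 at the transition state of the pentafluorophenyl member, 2.10 Å, is shorter than C10-C2, 2.14 Å. C3-C9 at the transition state of the 2-pyridyl member, 2.08 Å, is shorter than C10-C2, 2.16 Å. The phenyl member shows 2.10 Å for C3-C9 and 2.13 Å for C10-C2 at the transition state of the phenyl member.

How do the same bonds compare by change in bond order? Here, at the transition state of the 3-pyridyl member, C10-C2 and C3-C9 are about equally far along, and at the transition state of the cyclobutyl member, C10-C2 and C3-C9 are about equally far along. In the two remaining all-carbon rings, at the transition state of the pentafluorophenyl member, C10-C2 and C3-C9 are about equally far along, and at the transition state of the phenyl member, C10-C2 and C3-C9 are about equally far along.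

Last quantity: how evenly do the bonds change across the whole event? The calculation has a synchronicity of 0.98 at the transition state of the 3-pyridyl member and a synchronicity of 0.99 at the transition state of the cyclobutyl member. The fluorinated ring comes with a synchronicity of 0.98 at the transition state of the pentafluorophenyl member. The nitrogen ring bonded next to the attachment carbon has a synchronicity of 0.96 at the transition state of the 2-pyridyl member, and the plain carbon ring has a synchronicity of 0.98 at the transition state of the phenyl member.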